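Start at the reactant end of the path, where no bond has moved yet and every atom sits as drawn: `COC(=O)[C:5]1=[CH:4][C@H:8]2C[C@](C)(C=O)[C@@H:9]1[O:1][C:2]2=O>>COC(=O)[C:5]1=[CH:9][C@@](C)(C=O)C[CH:8]=[CH:4]1.O=[C:2]=[O:1]`. The step drawn here, read from left to right, is a retro-Diels-Alder loss of carbon dioxide from the bicyclic adduct of a 2-pyrone and an alkene. Read the left-hand structure like any bridged compound on a drawing. It holds an all-carbon ring of six members. Going round from C5, the ring atoms are C4, C8, a methylene carbon, a quaternary carbon and C9, and C9 closes back onto C5. C4 and C5 share the one carbon-carbon double bond of the reactant. Across the ring runs a bridge of two atoms: C9 carries O1, O1 is bonded to C2, and C2 is bonded to C8. C2 also carries a doubly bonded oxygen, so the bridge is a cyclic ester, and C8 and C9 are the two bridgehead carbons. Neither side of the reaction carries a formal charge.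

Now the groups at the reacting atoms. C5 carries a methyl ester group and no hydrogen. C4, C8 and C9 each carry one hydrogen. C8 has the methylene carbon as its neighbour in the ring, and C9 has the quaternary carbon, which bears a methyl group and an aldehyde group.

Two bonds break in this step: C8-C2 breaks and C9-O1 breaks. The bridge comes away as carbon dioxide, `O=[C:2]=[O:1]`, with C2 keeping its doubly bonded oxygen, and O1-C2 rises to a double bond. In the ring, C8-C4 rises to a double bond, C5-C9 rises to a double bond, and C4-C5 drops to a single bond. The carbocycle of the product still has six members, now with two carbon-carbon double bonds joined through a single bond. C5 keeps the ester group, C8 and C9 each keep their hydrogen, and the methyl and aldehyde groups stay on the quaternary carbon, which now stands next to the doubly bonded C9.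

Energies are electronic, at B3LYP-D3(BJ)/def2-SVP in the gas phase, counted from the minimum at the reactant end of the path; how far a bond has come means the share made of its change in Wiberg bond order between the path's two ends. 32.5 kcal/mol is the barrier, -8.1 kcal/mol the reaction energy. The saddle point in numbers: C8-C2 1.82 Å (bond order 0.55) and C9-O1 2.14 Å (bond order 0.28). On the mean the two breaking bonds have come 55% of their way at the saddle point; the 246 steps of its class computed alike show a median of 54%, eight of ten between 53% and 55%: this step lies at the upper edge of that span, within a point of its end. Of these steps the half with a reaction energy of -9.5 kcal/mol or under has its saddle points at a median of 54%, the other half at 54%: within a point of each other: in this class the two halves do not part; this step is of the less downhill half. Its class beside two others computed alike, in the order of their median reaction energies; each gives that median and the median of how far the bonds have come at the saddle points: 61 steps of the kind a 1,3-dipolar cycloaddition of a nitrile sulfide to a nitrile: -51.8 kcal/mol, 19%; this step's own class, 246 steps: -9.5 kcal/mol, 54%; 78 steps of the kind a selenoxide syn elimination: -6.5 kcal/mol, 46%. Of every 100 steps of this step's class 0 have the bond in C8-C2's place further along at the saddle point, 100 the one in C9-O1's place, and in 0 the two are level or no call can be made; in this step C9-O1 is the further along. Eight of ten or more of the steps of this step's class keep within one point of its median; allow for as much on a next step of the class.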